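Let us look at what sits around the reacting atoms in `C1CC1[N+:8](=[CH2:1])[O-:3].C[CH:9]=[S:4]>>C[C@@H:9]1[O:3][N:8](C2CC2)[CH2:1][S:4]1`. Partner A is `[CH2:1]=[N+:8]([O-:3])C1CC1`, which bears C1, O3 and N8, and partner B is `C[CH:9]=[S:4]`, which bears S4 and C9. In partner A, N8 carries the cyclopropyl group and a formal positive charge, O3 carries a formal negative charge, and C1 is a methylene end with two hydrogens. In partner B, C9 carries a methyl group and one hydrogen, and S4 is bonded to C9 alone. The step drawn here, read from left to right, is a 1,3-dipolar cycloaddition of a nitrone to a thiocarbonyl group.

Now we count the changes on the board. Two bonds form, C1-S4 and O3-C9, and the product ring holds five atoms: C1, S4, C9, O3 and N8. C1-N8 drops to a single bond, and S4-C9 drops to a single bond. We fix our terms before we ask anything further: by bond order is meant the Wiberg bond order in the IAO basis, by charge the IAO charge, at B3LYP-D3(BJ)/def2-SVP.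

How long are the new contacts at the transition state? The optimised saddle point has 2.52 Å for C1-S4 and 2.02 Å for O3-C9 at the transition state. For comparison, we have C1-S4 at 1.87 Å at the product end of the path and O3-C9 at 1.45 Å.

Which of the two new bonds has the greater bond order there? The bond order of O3-C9 at the transition state, 0.38, is larger than that of C1-S4, 0.32. Measured against the whole change, C1-S4 stands at 31% of its change in bond order at the transition state, and O3-C9 stands at 36% of its change in bond order. For the two bonds on their way to single bonds, the structure has a C1-N8 bond order of 1.45 and an S4-C9 bond order of 1.50.

Where between the two ends does this place us? The two forming bonds have made 33% of their change in bond order on average. This is an early transition state, and the path runs in one stage.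

Which partner gives electrons? On the board we write that partner A has given up 0.11 e of charge at the transition state, and that partner B has taken up 0.11 e of charge at the transition state.

We turn now to energies, and we fix those terms as well: unless something else is named, an energy here is an electronic energy at M06-2X/def2-TZVP on geometries from B3LYP-D3(BJ)/def2-SVP in the gas phase, and a barrier is counted from the complex of the two partners. What does it cost to bend each partner into shape? The electronic distortion energy of partner B at B3LYP-D3(BJ)/def2-SVP in the gas phase, 6.1 kcal/mol, is smaller than that of partner A, 7.7 kcal/mol. Set against that cost, the two bent partners have an electronic interaction energy of -21.1 kcal/mol between the two distorted partners at the transition state at B3LYP-D3(BJ)/def2-SVP in the gas phase.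

How high is the barrier from the complex? The calculation gives a 4.2 kcal/mol barrier in electronic energy above the complex of the two partners at M06-2X/def2-TZVP//B3LYP-D3(BJ)/def2-SVP in the gas phase.

And where does the step end? The path closes with a reaction energy in electronic energy between the minima at the two ends of the path at M06-2X/def2-TZVP//B3LYP-D3(BJ)/def2-SVP in the gas phase that comes to -22.0 kcal/mol.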